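At the reactant end of the path stand two separate molecules, the carbonyl oxide `C[C:3](C)=[O+:2][O-:8]` and the alcohol `N#CCC(C[OH:7])CC#N`. In the carbonyl oxide, C3 bears two methyl groups and is double-bonded to O2. O2 has a formal positive charge and is joined to O8, which has a formal negative charge. In the alcohol, O7 holds H7 and is joined to a methylene group. That methylene group stands on a carbon with two further arms, each ending in a cyano group, and these arms carry no labels. With the labels on the reacting atoms, the reaction as drawn is `C[C:3](C)=[O+:2][O-:8].N#CCC(CC#N)C[OH:7]>>C[C:3](C)([O:2][OH:8])[O:7]CC(CC#N)CC#N`.

The step drawn here, read from left to right, is an addition of the O-H bond of a single water or alcohol molecule across a carbonyl oxide, computed in the gas phase.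

Read from the drawing, C3-O7 forms and O8-H7 forms, while O7-H7 breaks. C3-O2 drops to a single bond. C3 goes from three neighbours to four. O8 starts with O2 as its one neighbour and gains H7 as a second. O7 keeps its methylene carbon and exchanges H7 for C3, so the formal charges vanish in the drawn product, `CC(C)(OO)OCC(CC#N)CC#N`.

For everything beyond the drawing, the calculation is the source. Throughout, unless something else is named, barriers are counted from the complex of the two partners and given in electronic energy, in the gas phase, at B3LYP-D3(BJ)/def2-SVP. Likewise, bond orders are Wiberg bond orders in the IAO basis.

The bonds to look at are O7-H7, O8-H7 and C3-O7. 26% of the way along the stretch of the path in which the bonds change, the electronic energy at B3LYP-D3(BJ)/def2-SVP in the gas phase lies 13.1 kcal/mol above the complex of the two partners; C3-O7 measures 2.16 Å (bond order 0.19), O8-H7 measures 1.44 Å (0.27), O7-H7 measures 1.06 Å (0.62).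

Where does the transition state lie? The transition state lies at 34% of the stretch of the path in which the bonds change.

How far have the bonds changed at that place? At the transition state the three forming and breaking bonds stand, on average, at 35% of their change in bond order; under 40% counts as early and over 60% as late, so it is early; the per cent of the stretch measures something else, the place on the way.

How high is the barrier? The calculation gives a barrier that comes to 14.2 kcal/mol above the complex of the two partners, in electronic energy at B3LYP-D3(BJ)/def2-SVP in the gas phase. Beside it stands a barrier that comes to 13.6 kcal/mol above the complex of the two partners, in electronic energy at ωB97M-V/def2-TZVP//B3LYP-D3(BJ)/def2-SVP in the gas phase.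

The path runs in one stage.

Do O8-H7 and O7-H7 change together or one after the other? Along the path O8-H7 and O7-H7 change together. The new bond at C3 has its own place on the stretch: C3-O7 reaches half of its change at 46% of the stretch of the path in which the bonds change.

Then the bonds at O7 come into view, C3-O7 and O7-H7. 50% of the way along the stretch of the path in which the bonds change, the electronic energy at B3LYP-D3(BJ)/def2-SVP in the gas phase lies 9.1 kcal/mol above the complex of the two partners; C3-O7 measures 1.97 Å (bond order 0.49), O8-H7 measures 1.03 Å (0.66), O7-H7 measures 1.50 Å (0.22). The point at 50% of that stretch is not the path's end: its energy stands 28.8 kcal/mol above the minimum at the product end of the path. The step has a reaction energy that comes to -19.7 kcal/mol between the minima at the two ends of the path, in electronic energy at B3LYP-D3(BJ)/def2-SVP in the gas phase.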